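In `FC(F)(F)[C:1]#[N+:7][O-:6].c1coc([CH:9]=[O:2])n1>>FC(F)(F)[C:1]1=[N:7][O:6][C@@H:9](c2ncco2)[O:2]1`, C1 carries a trifluoromethyl group and is joined to N7, which bears the formal positive charge and holds O6, the formally negative end. C9 is an aldehyde carbon, double-bonded to O2 and attached to a five-membered ring that contains one oxygen and one nitrogen; the ring carbon bonded to C9 lies between those two ring atoms. Two bonds form, C1-O2 and O6-C9. C1-N7 drops to a double bond, and O2-C9 drops to a single bond. The product holds a new ring of five atoms: C1, N7, O6, C9 and O2. The step drawn here, read from left to right, is a 1,3-dipolar cycloaddition of a nitrile oxide to a carbonyl group.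

How high is the barrier of this step? From which starting point is it counted, and how far does the figure move with that starting point and with the level of theory? For the figures that come, barriers are counted from the separated molecules; unless something else is named they are given in electronic energy, in the gas phase, at ωB97M-V/def2-TZVP//B3LYP-D3(BJ)/def2-SVP. The calculation gives a 14.4 kcal/mol barrier in electronic energy above the separated molecules at ωB97M-V/def2-TZVP//B3LYP-D3(BJ)/def2-SVP in the gas phase. The reactant end of the path is a complex of the two partners, a minimum of its own, and the same saddle point has an 18.2 kcal/mol barrier in electronic energy above the complex of the two partners at ωB97M-V/def2-TZVP//B3LYP-D3(BJ)/def2-SVP in the gas phase. How far apart do the two zeros lie at the level used for the geometries? Counted from the complex of the two partners the barrier in electronic energy at B3LYP-D3(BJ)/def2-SVP in the gas phase is 6.3 kcal/mol higher than counted from the separated molecules. Keep basis-set superposition in mind: with a double-zeta basis, partners that sit close use each other's basis functions, so the complex and the saddle point both come out a few kcal/mol too low relative to the separated molecules.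

The next question concerns the level of theory, with the structures held fixed. With the saddle point and the minima on both sides kept as optimised at B3LYP-D3(BJ)/def2-SVP, the barrier in electronic energy above the separated molecules in the gas phase comes to 11.3 kcal/mol at B3LYP-D3(BJ)/def2-SVP, 9.8 kcal/mol at B3LYP-D3(BJ)/6-31G(d), 16.0 kcal/mol at M06-2X/6-311+G(d,p), 14.2 kcal/mol at PBE0-D3(BJ)/def2-TZVP and 14.4 kcal/mol at ωB97M-V/def2-TZVP. Each of the other levels can now be set against the level of the geometries. Taken one at a time, in electronic energy in the gas phase, the change from B3LYP-D3(BJ)/def2-SVP to B3LYP-D3(BJ)/6-31G(d)//B3LYP-D3(BJ)/def2-SVP lowers the barrier, counted from the separated molecules, by 1.5 kcal/mol. Next, in electronic energy in the gas phase, the change from B3LYP-D3(BJ)/def2-SVP to M06-2X/6-311+G(d,p)//B3LYP-D3(BJ)/def2-SVP raises the barrier, counted from the separated molecules, by 4.7 kcal/mol. Last, in electronic energy in the gas phase, the change from B3LYP-D3(BJ)/def2-SVP to PBE0-D3(BJ)/def2-TZVP//B3LYP-D3(BJ)/def2-SVP raises the barrier, counted from the separated molecules, by 2.9 kcal/mol.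

Where does the step lead? The path ends at the ring `FC(F)(F)C1=NO[C@@H](c2ncco2)O1`. The step has a reaction energy in electronic energy between the minima at the two ends of the path at ωB97M-V/def2-TZVP//B3LYP-D3(BJ)/def2-SVP in the gas phase that comes to -35.1 kcal/mol. It also has a reaction energy in electronic energy between the minima at the two ends of the path at B3LYP-D3(BJ)/def2-SVP in the gas phase that comes to -23.4 kcal/mol.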